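Which groups sit on the reacting atoms? In the six-membered ring of `c1ccc(-[c:1]2nc[cH:4][n:2][n:9]2)cc1`, C1 carries a phenyl group and is bonded to N9 and to the unlabelled ring nitrogen. C4 carries a hydrogen and is bonded to N2 and to the unlabelled ring carbon. N2 and N9 are bonded to each other and carry no substituent. In `C[C:8]#[C:6]Br`, each carbon of the triple bond carries one group: C8 a methyl group, C6 a bromine atom.

What is the step as a whole? It is drawn as `c1ccc(-[c:1]2nc[cH:4][n:2][n:9]2)cc1.C[C:8]#[C:6]Br>>C[c:8]1[c:1](-c2ccccc2)nc[cH:4][c:6]1Br.[N:2]#[N:9]`.

The step drawn here, read from left to right, is a Diels-Alder reaction of a triazine or pyridazine with an alkyne in which dinitrogen leaves in the same kinetic step.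

From the saddle point the path followed at this level leads down to the aromatic ring and dinitrogen and passes the bicyclic adduct's geometry without stopping at a minimum.

Which bonds change, and between which atoms? The two carbons of `C[C:8]#[C:6]Br` attach to the ring at its two opposite carbons: C1-C8 forms and C4-C6 forms. On the nitrogen side, C1-N9 breaks and N2-C4 breaks. These two breaks release N2 and N9 from the ring as `N#N`, with a triple bond between those two atoms.

What is new in the product? `C[c:8]1[c:1](-c2ccccc2)nc[cH:4][c:6]1Br` is a pyridine, and its six-membered ring holds the new bonds C1-C8 and C4-C6. The former triple bond C8-C6 is now a ring bond. C8, with its methyl group, stands between C1, with its phenyl group, and C6, with its bromine atom. C4 keeps its hydrogen and is now the ring neighbour of C6.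

Geometries from B3LYP-D3(BJ)/def2-SVP; on them electronic energies in the gas phase, barriers from the separated molecules.

The barrier of this step: 25.5 kcal/mol at M06-2X/def2-TZVP; 24.4 kcal/mol at ωB97M-V/def2-TZVP; the move, -1.1 kcal/mol.

The median move among 296 steps of its class computed alike is -0.5 kcal/mol; eight of ten are found in the span from -1.0 kcal/mol to -0.1 kcal/mol: this step lies under the lower end of that span.

Little comes from the class's median move, -0.5 kcal/mol, so look to the allowance; the barrier at ωB97M-V/def2-TZVP of a next step computed alike is estimated by its barrier at M06-2X/def2-TZVP with the class's median added, give or take 0.5 kcal/mol: the sum lay that near in eight of ten or more of the steps counted.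

This step itself: 25.5 kcal/mol at M06-2X/def2-TZVP against 24.4 kcal/mol at ωB97M-V/def2-TZVP, 1.1 kcal/mol apart; with the median added 25.0 kcal/mol, 0.6 kcal/mol apart: outside the allowance.

This step is itself among the 296 steps counted.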